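Could you take me through this step from the drawing, atom by atom?

Gladly; here is the reaction as drawn: `O=[S@@:5]1[O:2][CH2:3][CH:8]=[CH:9][C@H:4]1c1ccccc1F>>O=[S:5]=[O:2].Fc1ccccc1/[CH:4]=[CH:9]\[CH:8]=[CH2:3]`. As drawn, from left to right, this step is a retro-hetero-Diels-Alder loss of sulfur dioxide from a sultine to a diene.

Begin at the reacting atoms. C4 bears one hydrogen and a phenyl ring with a fluorine on the carbon next to the point of attachment. S5 carries a doubly bonded oxygen outside the ring and is joined to C4 and to the ring oxygen O2. C3 is a methylene group between O2 and C8, and C8 and C9 share the carbon-carbon double bond of the ring. These atoms make up a six-membered ring, in which S5 and C4 are drawn as stereocentres.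

On the right stand two molecules. One is sulfur dioxide, `O=[S:5]=[O:2]`, made of S5, O2 and the outer oxygen. The other is the diene `[CH2:3]=[CH:8]/[CH:9]=[CH:4]\c1ccccc1F`, a chain of four carbons with a methylene end at C3 and the fluorinated phenyl ring on C4. The phenyl ring and C8 are drawn cis across C4-C9.

Two bonds break: C4-S5 and C3-O2. C4-C9, C8-C3 and O2-S5 each rise to a double bond, and C9-C8 drops to a single bond.

The two levels differ in how the energy is computed, not in the structures: the geometries are those of B3LYP-D3(BJ)/def2-SVP; a reaction energy is the difference between the separate, relaxed molecules of the two sides; the energies are electronic, in the gas phase. For this step the calculation gives a reaction energy of 14.7 kcal/mol at B3LYP-D3(BJ)/def2-SVP and of 3.3 kcal/mol at B3LYP-D3(BJ)/def2-TZVP; that is a shift of -11.4 kcal/mol. For this class (326 counted steps), the median shift is -10.8 kcal/mol, with eight of ten between -11.6 kcal/mol and -10.1 kcal/mol; this step, one of those counted, lies inside that span. For a further step of this class, the reaction energy at B3LYP-D3(BJ)/def2-TZVP is estimated as the one at B3LYP-D3(BJ)/def2-SVP less 10.8 kcal/mol, usually to within 0.8 kcal/mol (how far that span reaches from its median); it is the shift's spread that the margin measures: how near either level comes to the true value is another matter. Applied to this step, the rule turns 14.7 kcal/mol into 3.9 kcal/mol (less 10.8 kcal/mol); the value computed at B3LYP-D3(BJ)/def2-TZVP is 3.3 kcal/mol, a gap of 0.6 kcal/mol, inside the margin.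

How often such an estimate holds was counted on some computed cases of the class; for further cases it may hold less often.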